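`CC(C)(C)[C@H:4]([CH2:3][N+](=O)[O-])[O:8][CH:6]=[O:5]`

Look first at what sits on the reacting atoms. C3 carries the nitro group and H3. Its neighbour C4 carries the tert-butyl group and the ester oxygen O8. O8 is bonded to C6, and C6 bears the carbonyl oxygen O5. You can write the whole step like this: `CC(C)(C)[C@H:4]([CH2:3][N+](=O)[O-])[O:8][CH:6]=[O:5]>>CC(C)(C)/[CH:4]=[CH:3]/[N+](=O)[O-].[O:8]=[CH:6][OH:5]`. As drawn, from left to right, this step is an ester pyrolysis (syn elimination of an acid from a carboxylic or carbonic ester).

What has to happen? H3-O5 forms, while H3-C3 and C4-O8 break. C3-C4 rises to a double bond, O8-C6 rises to a double bond, and C6-O5 drops to a single bond. At the transition state the reacting atoms form a ring of six atoms.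

What would you expect from the structures alone? From the nitro group on C3 one would expect a markedly acidic H3. The forecaster reasoned that this acidity would speed the transfer of H3 to O5. It judged that H3-C3 would be further along in bond order than C4-O8. The forecaster thought the conjugated nitroalkene on the product side would lower the barrier. It argued that a hydrogen transfer with bond breaking at a saturated carbon would still be costly. At the transition state the forecaster expected C4-O8 to be clearly weakened yet unbroken, and it expected H3-C3 to be stretched, with H3 already closer to being shared with O5.

Now to the calculation. Your starting point has an H3-C3 distance of 1.09 Å at the reactant end of the path and a C4-O8 distance of 1.45 Å. The optimised saddle point has 1.18 Å for H3-O5 and 1.44 Å for H3-C3 and 1.86 Å for C4-O8 at the transition state. Take the carbon-hydrogen stretch: the forecast of 1.42 Å for H3-C3 came out 0.02 Å too short, which counts as a hit. The forecast of 1.90 Å for C4-O8 came out 0.04 Å too long, which counts as a hit.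

How far has each bond come? For these measures, the bond orders are of Wiberg's kind, in the IAO basis and the charges are IAO charges, at B3LYP-D3(BJ)/def2-SVP. H3-O5 has made 57% of its change in bond order at the transition state, H3-C3 has made 61% of its change in bond order and C4-O8 has made 49% of its change in bond order. H3-C3 and H3-O5 are about equally far along at the transition state. The bond order of H3-C3 at the transition state, 0.36, is smaller than that of C4-O8, 0.46. On the contest between the two breaking bonds, the blind forecast that H3-C3 would be further along than C4-O8 at the transition state has the numbers leaning in its favour: they put H3-C3 ahead, though not by enough on every measure for a firm call. Around the ring you find a C3-C4 bond order of 1.23 at the transition state, an O8-C6 bond order of 1.48 and a C6-O5 bond order of 1.43.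

Do the transfer and the cleavage keep pace along the path? Along the path H3-O5 and C4-O8 change together. And where does the saddle point lie between the two ends? The three forming and breaking bonds have made 55% of their change in bond order on average at the transition state. The saddle point is central, and the path has a single stage.

How high is the climb? From here on, what follows is electronic energy at ωB97M-V/def2-TZVP on geometries from B3LYP-D3(BJ)/def2-SVP in the gas phase, with each barrier counted from the reactant at its lowest located minimum, wherever nothing else is named. The calculation puts this step at a barrier that comes to 42.1 kcal/mol above the reactant at its lowest located minimum, in electronic energy at ωB97M-V/def2-TZVP//B3LYP-D3(BJ)/def2-SVP in the gas phase. The blind forecast of 38.0 kcal/mol for the barrier in electronic energy above the reactant at its lowest located minimum at ωB97M-V/def2-TZVP//B3LYP-D3(BJ)/def2-SVP in the gas phase came out 4.1 kcal/mol too low.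

Where does the step end? The two sides stand apart by a reaction energy that comes to 15.9 kcal/mol between the separate, relaxed molecules of the two sides, in electronic energy at ωB97M-V/def2-TZVP//B3LYP-D3(BJ)/def2-SVP in the gas phase.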